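What can be read off the drawing before any energy is asked for? In `CC(=O)O[C:1]1=[CH:5]CCC1` the ring carbon C1 bears the acetoxy group through its oxygen, while its neighbour C5 bears only a hydrogen. Both belong to a ring of five carbons. The other molecule, `[CH:3]#[N+:9][NH-:6]`, is a chain of three heavy atoms. C3 at one end carries a hydrogen, N9 in the middle carries the formal positive charge, and N6 at the other end carries a hydrogen and the formal negative charge. C3-C5 forms and N6-C1 forms, which gives `CC(=O)O[C@:1]12CCC[C@H:5]1[CH:3]=[N:9][NH:6]2`. C5-C1 drops to a single bond, and C3-N9 drops to a double bond.

How high should the climb be? The forecaster reasoned that oxygen pushes electron density toward C5, and it reasoned that the two ends of the chain pair with the alkene carbons by polarity. The forecaster thought the small dipole very reactive, so a low barrier was expected. It argued that a trisubstituted alkene and a carbon turning quaternary would add to the cost. For the reaction energy the forecaster reasoned that trading pi bonds for two sigma bonds should release much energy, and that the fused ring system would take a little of it back.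

Before any number counts, its convention has to be known: barriers are counted from the separated molecules; unless something else is named they are given in electronic energy, in the gas phase, at ωB97M-V/def2-TZVP//B3LYP-D3(BJ)/def2-SVP. The saddle point then stands at a barrier in electronic energy above the separated molecules at ωB97M-V/def2-TZVP//B3LYP-D3(BJ)/def2-SVP in the gas phase that comes to 6.3 kcal/mol. On the height of that climb, the blind forecast of 11.0 kcal/mol for the barrier in electronic energy above the separated molecules at ωB97M-V/def2-TZVP//B3LYP-D3(BJ)/def2-SVP in the gas phase lies 4.7 kcal/mol over the calculated value. The blind forecast of -52.0 kcal/mol for the reaction energy in electronic energy between the separate, relaxed molecules of the two sides at ωB97M-V/def2-TZVP//B3LYP-D3(BJ)/def2-SVP in the gas phase lies 23.6 kcal/mol over the calculated value.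

What does the kind of energy do to this number? As a start, going from electronic energy to electronic energy with zero-point energy at B3LYP-D3(BJ)/def2-SVP in the gas phase raises the barrier, counted from the separated molecules, by 1.4 kcal/mol. The enthalpy of activation is the difference in heat content between saddle point and starting point, thermal terms included. In the calculation, going from electronic energy to enthalpy at B3LYP-D3(BJ)/def2-SVP in the gas phase moves the barrier, counted from the separated molecules, by 0.7 kcal/mol, which counts as about the same. What comes with free energy? Here going from electronic energy to free energy (harmonic, 1 atm) at B3LYP-D3(BJ)/def2-SVP in the gas phase raises the barrier, counted from the separated molecules, by 13.9 kcal/mol. With the low modes damped and the standard state changed, the same saddle point has a barrier in free energy (low modes after Grimme, 1 M) above the separated molecules at ωB97M-V/def2-TZVP//B3LYP-D3(BJ)/def2-SVP in the gas phase that comes to 18.2 kcal/mol.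

From where else can one count? The two molecules form a complex on the way, and from it the computation finds a barrier in electronic energy above the complex of the two partners at ωB97M-V/def2-TZVP//B3LYP-D3(BJ)/def2-SVP in the gas phase that comes to 12.4 kcal/mol. How far apart do the two zeros lie at the level of the geometry? There, counted from the complex of the two partners the barrier in electronic energy at B3LYP-D3(BJ)/def2-SVP in the gas phase is 8.2 kcal/mol higher than counted from the separated molecules. One caution: in a basis of this size each partner borrows the other's basis functions once the two are close, which lowers the complex and the transition state by a few kcal/mol against the separated molecules (basis-set superposition).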